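The structures as drawn come before anything else: `C1[C@]2(C(=CC[CH:3]2)C(C)C)CCC(C=1)=O.O=C([CH:2]=[CH2:1])OC>>COC(=O)[CH:2][CH2:1][C@H:3]1CC=C(C(C)C)[C@]12C=CC(=O)CC2`. The substrate is a spiro compound of a five-membered and a six-membered ring, and the six-membered ring holds a ketone. C3 bears one hydrogen and the unpaired electron. It lies in the ring that carries the isopropyl group, bonded directly to the spiro carbon and to a methylene group. C1 is the unsubstituted methylene end of the methyl acrylate, and its neighbour C2 bears the ester group. C3-C1 forms, and C1-C2 becomes a single bond. The drawing shows an attack of a carbon radical on an alkene with an acceptor group.

From these structures one would expect a low intrinsic barrier, since the radical at C3 should donate into the low-lying acceptor orbital of the acrylate. The forecaster reasoned that the spiro carbon beside C3 would raise the barrier slightly. It assumed that the dispersion and dipolar attraction between the partners would be partly given up at the transition state, and that this would add to the barrier. The forecaster pictured an early transition state, and it reasoned that the spiro neighbour would keep the partners slightly apart.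

The optimised structure shows C3-C1 at 2.29 Å at the saddle point and C1-C2 measuring 1.36 Å at the saddle. The guess of 2.30 Å for C3-C1 lay 0.01 Å too long. The alkene bond appears with a C1-C2 separation of 1.32 Å in the path's first minimum and with C1-C2 measuring 1.48 Å at the product end, and the new bond with a C3-C1 distance of 1.55 Å at the path's product end.

The coordinates and energies are those of a neural network potential named OrbMol v2. For the energies, barriers start from the partners' complex, in gas-phase electronic energy. The calculated step has a barrier of 5.4 kcal/mol. The blind forecast of 9.5 kcal/mol for the barrier turned out 4.1 kcal/mol too high. The step comes out with a reaction energy of -25.6 kcal/mol between the two end minima. Just one starting conformer and arrangement of the partners was followed. The potential stands in for ωB97M-V in def2-TZVPD.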